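Which bonds change between which atoms in the step `N/[CH:7]=[C:4](\N)N[CH:1]=[O:6]>>N[C@@H:7]1[O:6][C@H:1]2N[C@:4]21N`, and what barrier does this step have? What changes in this step is this: a carbon-carbon bond forms, a carbon-oxygen bond forms, a carbon-carbon double bond becomes a single bond and a carbon-oxygen double bond becomes a single bond; the class of this step holds steps that start from one molecule, taken from a public data set and computed anew, that share one pattern of such changes with it. Membership goes by the changing bonds and by which of them share an atom, not by what else the molecule bears; the largest member has 9 non-hydrogen atoms.

C7 and C4 are the two ends of a carbon-carbon double bond in the open-chain reactant. C7 bears an amino group and a hydrogen, and C4 bears another amino group and a nitrogen. That nitrogen carries one hydrogen and links C4 to C1, the carbon of a formyl group. C1 bears a hydrogen and is doubly bonded to O6. The molecule is a formamide with a diaminoethenyl group on its nitrogen, and the double bonds C4-C7 and C1-O6 are joined through that one nitrogen. In the step, C4-C1 forms and C7-O6 forms, C4-C7 drops to a single bond, and C1-O6 drops to a single bond. The product is bicyclic: a ring of four atoms, C4, C1, O6 and C7, shares the new C4-C1 bond with a ring of three atoms closed by the nitrogen. C4 now bears the amino group, that nitrogen, C1 and C7. C1 bears a hydrogen, the nitrogen, O6 and C4. C7 bears the amino group, a hydrogen, O6 and C4.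

B3LYP-D3(BJ)/def2-SVP, gas phase, for energies, geometries and harmonic frequencies alike; in this class one molecule passes through the saddle point, and both barriers count from the minimum at the reactant end of the path. A barrier with zero-point energy is the electronic barrier plus the change in the energy that vibrations retain at absolute zero. With zero-point energy the barrier of this step reads 74.8 kcal/mol, in electronic energy 76.4 kcal/mol: they differ by the correction, -1.6 kcal/mol. In the 107 steps counted for this class the median correction is -1.6 kcal/mol, four in five from -2.5 kcal/mol to -1.0 kcal/mol; this step's correction lies inside that range. An estimate for a further step of the class: its electronic barrier with 1.6 kcal/mol taken off, give or take 0.9 kcal/mol; at least four counted steps in five bear that out. Checked on this step itself: 74.8 kcal/mol from the rule, 74.8 kcal/mol from the calculation, a distance of 0.0 kcal/mol, inside the margin.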